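`c1ccc([CH:6]=[N+:7]=[N-:9])cc1.COC(=O)[C:1]#[C:3]C(F)(F)F`

Student: In this cycloaddition of a diazo compound to an alkyne, how do I follow the two new bonds along the path, and where does the top of the hill come?

Tutor: Begin with the ring of five atoms in which everything happens: C6, N7 and N9 from one partner, C1 and C3 from the other. The three-atom partner is `c1ccc([CH:6]=[N+:7]=[N-:9])cc1`. Here C6 carries a hydrogen and the phenyl ring, N7 is the middle nitrogen with the formal positive charge, and N9 is the terminal nitrogen with the formal negative charge. The two-atom partner is `COC(=O)[C:1]#[C:3]C(F)(F)F`, an alkyne in which C1 bears the methyl ester group and C3 bears the trifluoromethyl group. The product is `COC(=O)[C:1]1=[C:3](C(F)(F)F)[C@H:6](c2ccccc2)[N:7]=[N:9]1`, a five-membered ring holding two nitrogen atoms.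

Now read the bond changes off the drawings. C6-C3 forms, which joins the carbon with the phenyl ring to the carbon with the trifluoromethyl group. N9-C1 forms, which joins the terminal nitrogen to the carbon with the ester group. C6-N7 drops to a single bond. The triple bond C3-C1 becomes the double bond of the new ring.

That leaves questions which the drawings alone do not settle. How high is the barrier? Where on the path does the transition state lie? Do the two new bonds change together or one after the other?

Two conventions are needed for the walk. For the energies, the level is B3LYP-D3(BJ)/def2-SVP in the gas phase and the energies are given in electronic energy, unless something else is named; a barrier is counted from the complex of the two partners. For the bonds, bond orders are Wiberg bond orders in the IAO basis.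

Let us walk from the reactant end. On the way up, look at the two gaps that have to close, one between carbon and carbon, one between nitrogen and carbon, and at the energy that goes with them. 27% into the stretch of the path in which the bonds change, the electronic energy at B3LYP-D3(BJ)/def2-SVP in the gas phase stands at 10.7 kcal/mol above the complex of the two partners; C6-C3 is 2.31 Å long (bond order 0.21), N9-C1 is 2.52 Å long (0.13).

Where is the top? In the calculation, the transition state lies at 36% of the stretch of the path in which the bonds change. Its height is a barrier in electronic energy above the complex of the two partners at B3LYP-D3(BJ)/def2-SVP in the gas phase that comes to 11.4 kcal/mol. A second energy on the same geometry yields a barrier in electronic energy above the complex of the two partners at ωB97M-V/def2-TZVP//B3LYP-D3(BJ)/def2-SVP in the gas phase that comes to 12.1 kcal/mol.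

Next, go past the top toward the product and look at the same two contacts again, asking how each length now stands against an ordinary single bond in a ring, and on which side of the starting complex the energy lies. 74% into the stretch of the path in which the bonds change, the electronic energy at B3LYP-D3(BJ)/def2-SVP in the gas phase stands at 8.9 kcal/mol below the complex of the two partners; C6-C3 is 1.64 Å long (bond order 0.87), N9-C1 is 1.97 Å long (0.65).

You can set the two points side by side yourself and read each bond's progress from them. Your remaining question was about the sequence of the two new bonds, and the computed path has an answer for it: along the path N9-C1 lags behind C6-C3.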